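`c1ccc(-[c:10]2[n:3][n:1][cH:2][n:5][n:9]2)nc1.C[C:8]#[CH:7]>>C[C:8]1=[CH:7][C@H:2]2[N:1]=[N:3][C@:10]1(c1ccccn1)[N:9]=[N:5]2`

`c1ccc(-[c:10]2[n:3][n:1][cH:2][n:5][n:9]2)nc1.CO[C:8]#[CH:7]>>CO[C:8]1=[CH:7][C@H:2]2[N:1]=[N:3][C@:10]1(c1ccccn1)[N:9]=[N:5]2`

Each of the two reactions drawn here, read from left to right, is a Diels-Alder reaction of an azine with an alkyne.

The single change between the two structures is the group on C8 of the alkyne: a methyl group in the methyl member, a methoxy group bound through its oxygen in the methoxy member. This group sits directly on an atom that gains a bond. C7, the other alkyne carbon, carries hydrogen in both members. The azine is the same molecule in both reactions: a six-membered ring of four nitrogen atoms and two carbon atoms, with a pyridine ring attached to one ring carbon through the pyridine carbon next to its nitrogen. The azine ring runs C10, N3, N1, C2, N5, N9; C10 bears the pyridine ring and C2 bears hydrogen. In both members two bonds form, C10-C8 and C2-C7, and no bond breaks as drawn. C8-C7 changes from a triple to a double bond. C10-N9, C10-N3, N5-C2 and N1-C2 each drop to a single bond, while N9-N5 and N3-N1 each rise to a double bond. Each product is a bicyclic adduct with C10 and C2 as bridgeheads, joined by three two-atom bridges, each doubly bonded: C8 and C7, N3 and N1, N9 and N5. In the products the pyridine ring is on C10, hydrogen is on C2, and the methyl or methoxy group is on C8, next to the bridgehead C10.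

The kind of energy and the level stay the same throughout: electronic energy, at B3LYP-D3(BJ)/def2-SVP; one set of geometries, from the gas phase, serves both media; at 1.0 kcal/mol or less a gap counts as too close to call; for either member a barrier is the height above the separated molecules. In the gas phase one finds a barrier of 11.4 kcal/mol for the methyl member and of 7.6 kcal/mol for the methoxy member; the gap is 3.8 kcal/mol, and the lower barrier is the methoxy member's. The methyl member comes to a barrier of 11.9 kcal/mol in a conductor-like polarizable continuum model of toluene, the methoxy member to one of 8.2 kcal/mol, a gap of 3.7 kcal/mol with the methoxy member as the lower. Going from the gas phase to the conductor-like model of toluene, the barrier of the methyl member moves by +0.5 kcal/mol, that of the methoxy member by +0.6 kcal/mol; the methoxy member's barrier less the methyl member's makes a gap of -3.8 kcal/mol before the change and of -3.7 kcal/mol after, a move of 0.1 kcal/mol. Over 150 counted pairs, made of 119 reactions of this class, a gap moves by 0.2 kcal/mol in the median where a barrier moves by 0.2 kcal/mol (sizes alone), and by 0.5 kcal/mol or less in eight pairs of ten; of the 74 pairs whose gap is called in the gas phase, the order in the conductor-like model of toluene is the same in 60, the reverse in none and too close to call in 14; this pair is among those counted. For a further pair of this class, carry the gap over from the gas phase to the conductor-like model of toluene unchanged and allow 0.5 kcal/mol, which covers eight cases of ten; a barrier's own median move, 0.2 kcal/mol, does not exceed a gap's 0.2 kcal/mol; how true the continuum model is lies outside these numbers. The gap of this pair moves by 0.1 kcal/mol, which lies within the 0.5 kcal/mol that covers eight cases of ten; the order of the two holds, with the methoxy member the lower in the gas phase as in the conductor-like model of toluene.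

How often such an estimate holds was counted on some computed cases of the class; for further cases it may hold less often.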